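`C[C:8](=[O:7])[O:9][C@@H:6](c1ccc(C#N)cc1)[CH3:2]`

Look first at what sits around the reacting atoms. C6 carries the ester oxygen O9, the methyl carbon C2 and a benzene ring with a cyano group para to C6. O9 is bonded to C8, and C8 bears the carbonyl oxygen O7 and a methyl group of its own. H2 is one of the hydrogens on C2. You can see all of this in the step as drawn: `C[C:8](=[O:7])[O:9][C@@H:6](c1ccc(C#N)cc1)[CH3:2]>>C[C:8]([OH:7])=[O:9].N#Cc1ccc([CH:6]=[CH2:2])cc1`. The step drawn here, read from left to right, is an ester pyrolysis (syn elimination of an acid from a carboxylic or carbonic ester).

Which bonds have to change? H2-O7 forms, while H2-C2 and C6-O9 break. In the drawing, C2-C6 rises to a double bond, O9-C8 rises to a double bond and C8-O7 drops to a single bond. At the transition state the reacting atoms form a ring of six atoms.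

What would you expect from these structures alone? The forecaster pictured one pericyclic transition state with no intermediate on the path. It reasoned that the benzylic C6 could take up partial positive charge as C6-O9 stretched. It thought that the para cyano group would work against that charge and raise the barrier a little. The forecaster reasoned that H2-C2 would be an unactivated methyl bond, so the hydrogen transfer should lag behind C6-O9. The forecaster judged that an uphill step would push the transition state onward, and that the concerted character should keep it central. The forecaster inferred a figure for the barrier from these points.

Now follow the path from the reactant end, and keep the three drawn bonds in view. Barriers are counted from the minimum at the reactant end of the path; unless something else is named they are given in electronic energy, in the gas phase, at B3LYP-D3(BJ)/def2-SVP. By bond order is meant the Wiberg bond order in the IAO basis, by charge the IAO charge.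

Keep your eye on H2 and on O9: at 2% of the stretch of the path in which the bonds change the electronic energy at B3LYP-D3(BJ)/def2-SVP in the gas phase is 17.8 kcal/mol above the minimum at the reactant end of the path, with H2-O7 at 1.92 Å (bond order 0.03), H2-C2 at 1.09 Å (0.91), C6-O9 at 1.59 Å (0.82).

Where does the transition state lie? The transition state lies at 61% of the stretch of the path in which the bonds change. The blind forecast that the transition state would be central holds: judged by how far the bond changes have come at the transition state, 51% on average (under 40% early, over 60% late), the transition state is central; the per cent of the stretch says where it lies on the way, which is another measure.

How high is that saddle point? The calculation gives a 47.8 kcal/mol barrier in electronic energy above the minimum at the reactant end of the path at ωB97M-V/def2-TZVP//B3LYP-D3(BJ)/def2-SVP in the gas phase. Beside it stands a 41.9 kcal/mol barrier in electronic energy above the minimum at the reactant end of the path at B3LYP-D3(BJ)/def2-SVP in the gas phase. The blind forecast of 44.0 kcal/mol for the barrier in electronic energy above the minimum at the reactant end of the path at B3LYP-D3(BJ)/def2-SVP in the gas phase lies 2.1 kcal/mol over the calculated value.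

Do C6-O9, H2-C2 and H2-O7 change together or one after the other? C6-O9 reaches half of its change at 52% of the stretch of the path in which the bonds change; H2-C2 reaches half of its change at 62% of that stretch; H2-O7 reaches half of its change at 64% of that stretch. The blind forecast that C6-O9 would change before H2-C2 along the path has the numbers leaning in its favour: they put C6-O9 ahead, though not by enough on every measure for a firm call. At the transition state, C6-O9 is further along than H2-C2, and at the transition state, H2-O7 is less advanced than C6-O9.

On the shape of the profile, the blind forecast that the path would run in one stage holds: the path has a single stage.

Now return to H2 and O9 once more: at 96% of the stretch of the path in which the bonds change the electronic energy at B3LYP-D3(BJ)/def2-SVP in the gas phase is 22.1 kcal/mol above the minimum at the reactant end of the path, with H2-O7 at 0.99 Å (bond order 0.75), H2-C2 at 1.81 Å (0.08), C6-O9 at 2.31 Å (0.04).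

At 96% of that stretch the path is not yet at its end: the energy there lies 13.5 kcal/mol above the minimum at the product end of the path. The calculation finds a reaction energy of 8.6 kcal/mol in electronic energy between the minima at the two ends of the path at B3LYP-D3(BJ)/def2-SVP in the gas phase.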